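`CCOC(=O)/[CH:4]=[CH:8]/[CH:2]=[CH:1]\[CH:7]=[C:6]=O`

An ethyl ester group sits on C4, at one end of the open chain in `CCOC(=O)/[CH:4]=[CH:8]/[CH:2]=[CH:1]\[CH:7]=[C:6]=O>>CCOC(=O)[C@@H:4]1[CH:8]=[CH:2][CH:1]=[CH:7][C:6]1=O`, and C4 also carries one hydrogen. At the other end stands C6, the ketene carbon: it has double bonds to C7 and to its oxygen, and it carries no hydrogen.

The step drawn here, read from left to right, is a six-electron ring closure of a dienylketene to a cyclohexa-2,4-dienone.

What lies between these two ends? Four carbons, C8, C2, C1 and C7, each bearing one hydrogen. Read along the chain, the six carbons run C4, C8, C2, C1, C7, C6, and three carbon-carbon double bonds stand in an unbroken row: C8-C4, C1-C2 and C6-C7. As drawn, the ester group and C2 lie trans across C8-C4, whereas C8 and C7 lie cis across C1-C2.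

Which atoms become bonded? The two ends of the chain do: C6-C4 forms, and it is the one new sigma bond of the step. This closes a ring of six carbons. No bond breaks.

What becomes of the three double bonds? C8-C4 drops to a single bond. C1-C2 drops to a single bond. C6-C7 drops to a single bond. Two new double bonds take their place: C2-C8 rises to a double bond, and C7-C1 rises to a double bond. The carbon-oxygen double bond at C6 stays a double bond, and the ester group keeps all its bonds outside the ring.

What is new in the product? It is a six-membered ring ketone. C6 now bears its oxygen as a ring carbonyl carbon, bonded to C4 and C7. C4 now bears four different substituents, the ester group, one hydrogen, C8 and C6, and is drawn with a defined configuration.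

B3LYP-D3(BJ)/def2-SVP for energies, geometries and harmonic frequencies alike, an ideal gas at 298.15 K and 1 atm; in this class one molecule passes through the saddle point, and barriers count from the reactant at its lowest located minimum. The Gibbs free energy of activation is the electronic barrier plus the changes in zero-point energy and thermal enthalpy, plus the entropy term, which is minus the temperature times the change in entropy. A correction of +1.2 kcal/mol leads from 11.1 kcal/mol in electronic energy to 12.3 kcal/mol in free energy. By itself the entropy term is +2.2 kcal/mol: on one molecule's way to the saddle point, translation and nearly all rotation stay as they were. 66 reactions of the class are counted: their median correction is +1.3 kcal/mol, and four of five run from +0.7 kcal/mol to +2.1 kcal/mol; here it lies inside that range. For a further reaction of the class: its electronic barrier plus 1.3 kcal/mol, margin 0.8 kcal/mol: enough in at least four of five counted reactions. Here: 12.4 kcal/mol by the sum, 12.3 kcal/mol by the calculation: 0.1 kcal/mol apart, inside the margin.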